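In `C[CH:4]=[N+:8]=[N-:3]` the carbon end, C4, bears a methyl group and one hydrogen; it is bonded to the central nitrogen N8, which is bonded to the terminal nitrogen N3, and N3 bears no substituent. In `COc1cccc(C[C:9]#[CH:1])c1` the triple bond joins C1, which bears one hydrogen, to C9, which bears a methylene group. That methylene links C9 to a benzene ring with a methoxy group in the meta position. The ring stands one carbon away from the triple bond.

The diazo unit offers two ends and the alkyne offers two carbons, so two pairings exist. One is the substituted carbon at nitrogen path: `C[CH:4]=[N+:8]=[N-:3].COc1cccc(C[C:9]#[CH:1])c1>>COc1cccc(C[C:9]2=[CH:1][C@H:4](C)[N:8]=[N:3]2)c1`. Here C4-C1 forms and N3-C9 forms, which puts the methylene-bearing C9 on nitrogen and the methyl-bearing C4 on C1. The other is the substituted carbon at carbon path: `C[CH:4]=[N+:8]=[N-:3].COc1cccc(C[C:9]#[CH:1])c1>>COc1cccc(C[C:9]2=[CH:1][N:3]=[N:8][C@@H:4]2C)c1`. Here C4-C9 forms and N3-C1 forms, and the methyl-bearing C4 ends up bonded to the methylene-bearing C9. Either way two bonds form and a five-membered ring closes, built from C1, C9, C4, N8 and N3. In both products C4-N8 drops to a single bond, and the triple bond between C1 and C9 becomes a double bond.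

The forecaster reasoned that the methyl group on C4 would raise the electron density at that end, and that N3 would be the acceptor end. The forecaster judged that C1 would accept electrons best on the alkyne and that C9 would be slightly richer (probably a mistake, since an alkyl group usually makes the terminal carbon, here C1, the richer one). It reasoned that the best match of ends would then be C4 with C1 and N3 with C9. The forecaster thought that the methoxyphenyl group would perturb this pairing only mildly. The forecaster argued that the methyl group and the methylene group would come into one quadrant of the forming ring if C4 approached C9. The forecaster expected that the substituted carbon at nitrogen path would have the lower barrier.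

Unless something else is named, barriers are counted from the separated molecules and given in electronic energy, in the gas phase, at ωB97M-V/def2-TZVP//B3LYP-D3(BJ)/def2-SVP. As for the two barriers, the blind forecast that the substituted carbon at nitrogen path would have the lower barrier does not hold: the barrier in electronic energy above the separated molecules at ωB97M-V/def2-TZVP//B3LYP-D3(BJ)/def2-SVP in the gas phase on the substituted carbon at carbon path, 13.5 kcal/mol, and that on the substituted carbon at nitrogen path, 14.5 kcal/mol, are about the same.

Each pairing has its own saddle point, and at each the reacting atoms form a ring of five atoms. For the forming bonds the calculation has 2.27 Å for C4-C9 and 2.31 Å for N3-C1 at the transition state of the substituted carbon at carbon path, set against 2.23 Å for C4-C1 and 2.39 Å for N3-C9 at the transition state of the substituted carbon at nitrogen path. By bond order is meant the Wiberg bond order in the IAO basis, at B3LYP-D3(BJ)/def2-SVP. On that measure, C4-C9 has covered 29% of the way to its product bond order at the transition state of the substituted carbon at carbon path, and N3-C1 has covered 24% of the way to its product bond order. In the other pairing, C4-C1 has covered 30% of the way to its product bond order at the transition state of the substituted carbon at nitrogen path, and N3-C9 has covered 21% of the way to its product bond order. The transition state is early in both paths.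

With both saddle points in hand, the gap between the barriers comes next. In the calculation, the barrier in electronic energy above the separated molecules at ωB97M-V/def2-TZVP//B3LYP-D3(BJ)/def2-SVP in the gas phase of the substituted carbon at nitrogen path and that of the substituted carbon at carbon path lie 0.9 kcal/mol apart, which counts as about the same. The substituted carbon at carbon path and the substituted carbon at nitrogen path lie too close to name a winner.

The products are `COc1cccc(CC2=C[C@H](C)N=N2)c1` and `COc1cccc(CC2=CN=N[C@@H]2C)c1`. For these two rings, the reaction energy in electronic energy between the separate, relaxed molecules of the two sides at ωB97M-V/def2-TZVP//B3LYP-D3(BJ)/def2-SVP in the gas phase on the substituted carbon at carbon path, -59.8 kcal/mol, and that on the substituted carbon at nitrogen path, -60.2 kcal/mol, are about the same. A second pair of barriers completes the comparison: the barrier in electronic energy above the separated molecules at B3LYP-D3(BJ)/def2-SVP in the gas phase on the substituted carbon at carbon path, 10.2 kcal/mol, is lower than that on the substituted carbon at nitrogen path, 11.3 kcal/mol.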